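Start with what hangs on the reacting atoms. In `Cl[C:3]#[N+:6][O-:9]`, a nitrile oxide, C3 carries one chlorine and is drawn with a triple bond to N6; N6 bears a formal plus charge and O9, at the other end, a formal minus. In `CO[C:4]1=[CH:5]CCCC1`, an enol ether, the double bond C4-C5 lies in a six-membered carbon ring. C4 carries the methoxy group and a ring methylene, and has no hydrogen; C5 carries one hydrogen and a ring methylene. So the two alkene carbons differ in what they bear, and the oxygen of the methoxy group sits directly on C4.

The nitrile oxide offers two ends for new bonds, C3 and O9, and the enol ether offers two, C4 and C5, which leaves two ways to join them on a drawing. This reaction takes one of them and gives `CO[C@:4]12CCCC[C@H:5]1[O:9][N:6]=[C:3]2Cl`. Read from the labels, C3-C4 forms and O9-C5 forms, in the same step. A five-membered ring closes, made of C3, N6, O9, C5 and C4, and it shares the C4-C5 edge with the old six-membered ring. C4-C5 drops to a single bond. C4 keeps its methoxy group and now also bears C3; C5 keeps its hydrogen and now also bears O9. The chlorine stays on C3, C3-N6 is drawn as a double bond in the product, and the formal charges on N6 and O9 are gone. Both C4 and C5 are drawn as stereocentres. At the saddle point the reacting atoms form a ring of five atoms. How high is the barrier to getting there?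

Energies are electronic, at B3LYP-D3(BJ)/def2-SVP; the barrier is counted from the complex of the two partners; each number in a solvent rests on single points at the gas-phase geometries and is set against the gas phase; 0.5 kcal/mol or less counts as about the same. For this step the calculation finds a barrier of 13.9 kcal/mol in the gas phase. In the conductor-like model acetonitrile raises the barrier by 0.4 kcal/mol and toluene raises it by 0.2 kcal/mol: both count as about the same as in the gas phase. In SMD acetonitrile lowers the barrier by 0.3 kcal/mol and toluene raises it by 0.1 kcal/mol: both count as about the same as in the gas phase. For acetonitrile SMD leaves the barrier 0.7 kcal/mol below the conductor-like model's, the larger of the two gaps between the models. Charges are IAO charges. The labelled atoms are C3, N6 and O9 of the nitrile oxide and C4 and C5 of the enol ether; at them C3-C4 and O9-C5 form, C4-C5 drops to a single bond, and C3-N6 goes from the drawn triple bond to a drawn double bond. The labelled atoms bear 0.27 e less charge, whatever its sign, at the transition state than at the reactant end of the path. Take 100 steps computed alike whose labelled atoms bear over 0.10 e less charge, signs aside, at the transition state: acetonitrile in the conductor-like model lowers the barrier in 31 of them, leaves it about the same in 35 and raises it in 34; this step is among the 35 with about the same barrier; in SMD acetonitrile leaves this step's barrier about the same.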